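In `[CH:4]#[N+:3][CH2-:6].COC(=O)O[C:2]1=[CH:5]CCCC1>>COC(=O)O[C@@:2]12CCCC[C@@H:5]1[CH2:6][N:3]=[CH:4]2`, two bonds have to be made, C4-C2 and C6-C5, and the double bond C2-C5 drops to a single bond. As drawn, from left to right, this step is a 1,3-dipolar cycloaddition of a nitrile ylide to an alkene. The ylide `[CH:4]#[N+:3][CH2-:6]` is a chain of three atoms: C4 carries one hydrogen and a triple bond to N3, N3 carries the formal positive charge, and C6 is a methylene end with the formal negative charge. The alkene `COC(=O)O[C:2]1=[CH:5]CCCC1` is a cyclohexene, and C2 and C5 are its two alkene carbons. C2 has no hydrogen and bears the methyl carbonate group through oxygen, while C5 bears one hydrogen. The product `COC(=O)O[C@:2]12[CH:4]=[N:3][CH2:6][C@H:5]1CCCC2` has a new five-membered ring of C2, C5, C6, N3 and C4, fused to the six-membered ring along C2-C5. In that new ring, C2 bears the carbonate oxygen and is bonded to C4, C5 is bonded to C6, and C4 is doubly bonded to N3. On geometries from B3LYP-D3(BJ)/def2-SVP throughout: electronic energies in the gas phase, with barriers from the separated molecules. The barrier of this step: 11.1 kcal/mol at M06-2X/def2-TZVP; 10.7 kcal/mol at ωB97M-V/def2-TZVP; the move, -0.4 kcal/mol. Over 250 steps of the class, computed alike, that change has a median of -0.2 kcal/mol; its middle eight tenths run from -0.5 kcal/mol to +0.1 kcal/mol: this step lies inside that span. The class's median move is small, -0.2 kcal/mol, so it is the allowance that counts; the ωB97M-V/def2-TZVP barrier of a next step computed alike is estimated from its M06-2X/def2-TZVP barrier by adding the class's median, and 0.3 kcal/mol is the allowance: in the class itself that held for eight of ten or more of the steps. With nothing added this step's barriers at M06-2X/def2-TZVP and at ωB97M-V/def2-TZVP lie 0.4 kcal/mol apart; once the median is added the distance is 0.2 kcal/mol (the sum: 10.9 kcal/mol): within the allowance. The 250 steps counted do not include this step.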